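Study note, to reread later, on this step: `CC(C)[C:8]#[N+:9][O-:1].COC[C:3]#[CH:6]>>COC[c:3]1[c:8](C(C)C)[n:9][o:1][cH:6]1`.

At first sight the forecaster thought that the triple bond was unactivated. It reasoned that the isopropyl group would be only a mild donor, and it expected no strong electronic acceleration from that side.

As drawn, from left to right, this step is a 1,3-dipolar cycloaddition of a nitrile oxide to an alkyne.

Partner A is `CC(C)[C:8]#[N+:9][O-:1]`, which bears O1, C8 and N9, and partner B is `[CH:6]#[C:3]COC`, which bears C3 and C6.

Reading the drawing before anything else: N9 sits between C8 and O1, with the plus charge on N9 and the minus charge on O1. C8 carries the isopropyl group, C3 carries the methoxymethyl group, and C6 is the terminal carbon with its hydrogen. C8-C3 forms and O1-C6 forms, so the two molecules join into one ring, and that ring holds C3, C6, O1, N9 and C8.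

Back to the forecaster, since I want its reasoning written down in full before any number. The methoxymethyl group on C3 was thought to perturb things only weakly. The barrier was expected to sit somewhat above that of the unsubstituted nitrile oxide and alkyne. For the two new contacts, the forecaster reasoned that the oxygen end would be the more weakly bonding terminus, so C8-C3 should be the shorter of the two. It reasoned that the isopropyl group next to the substituted C3 would stretch that contact slightly, but it expected the ordering of the two lengths to stay. On the look of the transition state, the forecaster argued that the strong release of energy on making the product ring would put it early.

So there are three things to check: how long the contacts are, how high the climb is, and how far the bonds have come.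

Geometry first. The saddle point has a single imaginary frequency of 431i cm-1. C8-C3 makes up 63% of the stretching of the two forming bonds in the imaginary mode, and O1-C6 makes up 37% of the stretching of the two forming bonds in the imaginary mode.

For the carbon-carbon contact, the optimised structure has C8-C3 measuring 2.25 Å at the transition state; the forecast of 2.22 Å for C8-C3 was 0.03 Å too short, which counts as a hit.

On the oxygen side the same structure shows O1-C6 measuring 2.26 Å.

The forecast of 2.42 Å for O1-C6 was 0.16 Å too long.

For comparison, the closed ring has C8-C3 measuring 1.44 Å at the product end of the path and O1-C6 measuring 1.34 Å.

Now the energies, and a convention to keep in mind: barriers are counted from the separated molecules; unless something else is named they are given in electronic energy, in the gas phase, at ωB97M-V/def2-TZVP//B3LYP-D3(BJ)/def2-SVP. Getting the partners into shape has its price: the electronic distortion energy of partner A at B3LYP-D3(BJ)/def2-SVP in the gas phase, 16.9 kcal/mol, is larger than that of partner B, 7.3 kcal/mol. Once in shape, the partners meet with an electronic interaction energy of -16.4 kcal/mol between the two distorted partners at the transition state at B3LYP-D3(BJ)/def2-SVP in the gas phase. On the orbital side, the gap from the HOMO of partner A to the LUMO of partner B at B3LYP-D3(BJ)/def2-SVP, 7.3 eV, is smaller than the gap from the HOMO of partner B to the LUMO of partner A at B3LYP-D3(BJ)/def2-SVP, 8.0 eV.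

Two barriers go into these notes. One is a barrier in electronic energy above the separated molecules at B3LYP-D3(BJ)/def2-SVP in the gas phase that comes to 7.9 kcal/mol. The other is a barrier in electronic energy above the separated molecules at ωB97M-V/def2-TZVP//B3LYP-D3(BJ)/def2-SVP in the gas phase that comes to 13.0 kcal/mol.

The blind forecast of 13.5 kcal/mol for the barrier in electronic energy above the separated molecules at ωB97M-V/def2-TZVP//B3LYP-D3(BJ)/def2-SVP in the gas phase was 0.5 kcal/mol too high, which counts as a hit.

Over the whole step the calculation has a reaction energy of -84.4 kcal/mol in electronic energy between the separate, relaxed molecules of the two sides at ωB97M-V/def2-TZVP//B3LYP-D3(BJ)/def2-SVP in the gas phase.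

Last item, the bonds themselves, with one more convention: the bond orders are of Wiberg's kind, in the IAO basis and the charges are IAO charges, at B3LYP-D3(BJ)/def2-SVP. The two new bonds show a bond order of 0.26 for C8-C3 at the transition state and a bond order of 0.23 for O1-C6. Alongside them stand a bond order of 1.40 for N9-O1, a bond order of 2.14 for C8-N9 and a bond order of 2.59 for C3-C6. As for charge, the partners carry a net charge of 0.02 e on partner A at the transition state and a net charge of -0.02 e on partner B at the transition state. O1 shows -0.40 e on O1 at the reactant end of the path and then -0.31 e on O1 at the transition state.

In terms of progress, C8-C3 has made 22% of its change in bond order, and O1-C6 has made 19% of its change in bond order. On average the two forming bonds stand at 20% of their change in bond order, with a synchronicity of 0.93 at the transition state. C8-C3 and O1-C6 are about equally far along at the transition state. The path runs in one stage.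

The blind forecast that the transition state would be early holds: the transition state is early.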